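Question: for the ring closure `N/[C:5](C[C:2](O)=[O:4])=[CH:1]\O>>N[C@:5]12C[C@@:2]1(O)[O:4][C@@H:1]2O`, which bonds must change, what would a reader of the structures alone expect of the transition state and of the barrier, and what does the calculation give?

Two bonds have to be made and two have to give up their double-bond character. C2-C5 forms, C1-O4 forms, C5-C1 drops to a single bond, and C2-O4 drops to a single bond. In the reactant `N/[C:5](C[C:2](O)=[O:4])=[CH:1]\O`, C5 carries the amino group and is doubly bonded to C1, which carries a hydroxyl group. A single methylene group joins C5 to C2, the carbon of the carboxylic acid, and O4 is the doubly bonded oxygen of that acid. The four reacting atoms C5, C1, O4 and C2 make up a ring of four atoms at the transition state. In the product `N[C@:5]12C[C@@:2]1(O)[O:4][C@@H:1]2O` this ring of four is kept, and the new link between C2 and C5, spanning the methylene group, closes a ring of three carbon atoms as well, so the product is a bicycle with two small rings sharing one edge.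

A forecaster who saw only these structures reasoned as follows. The change should amount to a thermal addition of a carbon-carbon double bond across a carbonyl group, a kind of closure that the forecaster took to be forbidden by orbital symmetry and hence very costly. The amino and hydroxyl groups were expected to make the double bond rich in electrons and the acid carbon a fair electrophile, which should help only slightly. The forecaster expected the carbon-carbon contact, whose two ends are already held near each other by the one-atom tether, to be the tighter of the two at the saddle point, and the carbon-oxygen contact to be the wider one, since the carbonyl oxygen would have to swing round to the remote end of the double bond. Both distances were expected to lie outside ordinary bond lengths. The product, two small fused rings with the conjugation of the reactant gone, was expected to lie high above the reactant, and from that the forecaster argued for a late transition state. The barrier was expected to be in the range of thermally inaccessible reactions.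

Now the calculation, at B3LYP-D3(BJ)/def2-SVP in the gas phase. As to the course of the reaction, the path runs in one stage. The saddle point has a single imaginary frequency of 749i cm-1, and its geometry shows C2-C5 at 1.66 Å and C1-O4 at 1.99 Å at the transition state. For reference, the finished bonds are C2-C5 at 1.51 Å at the product end of the path and C1-O4 at 1.47 Å. The bond orders give the degree of bonding: the Wiberg bond order (IAO basis) of C1-O4 at the transition state, 0.35, is smaller than that of C2-C5, 0.61. Measured as progress, C2-C5 has come 69% of the way from its reactant to its product Wiberg bond order at the transition state, while C1-O4 has come 40% of the way from its reactant to its product Wiberg bond order. This level gives a mean progress of 55% over the two forming bonds (by Wiberg bond order) and a synchronicity of 0.73 at the transition state. The two former double bonds show a Wiberg bond order (IAO basis) of 1.07 for C5-C1 at the transition state and a Wiberg bond order (IAO basis) of 1.18 for C2-O4. The charges on the carbon-oxygen pair are an IAO charge of 0.27 e on C1 and an IAO charge of -0.62 e on O4.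

For the energies, this level of theory gives a barrier of 69.3 kcal/mol in electronic energy above the minimum at the reactant end of the path, and a reaction energy of 51.3 kcal/mol in electronic energy.

The verdicts, item by item. On the carbon-carbon distance, the blind forecast of 1.95 Å for C2-C5 at the transition state came out 0.29 Å too long. On the carbon-oxygen distance, the forecast of 2.05 Å for C1-O4 came out 0.06 Å too long, which counts as a hit. On the place of the saddle point along the path, the blind forecast that the transition state would be late does not hold: this is a central transition state. On the energy, the blind forecast of 62.0 kcal/mol for the barrier in electronic energy above the minimum at the reactant end of the path came out 7.3 kcal/mol too low.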